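Which bonds have to be made and broken in `Cl[C:9]([CH:5]=[CH2:2])=[CH2:1].O=[N+]([O-])[CH:8]=[CH2:4]>>O=[N+]([O-])[C@H:8]1[CH2:1][C:9](Cl)=[CH:5][CH2:2][CH2:4]1`, and what is each molecule on the two sides?

As drawn, from left to right, this step is a Diels-Alder reaction.

C2-C4 forms and C1-C8 forms on the product side. No atom loses a bonded partner outright, but the double bonds of the left side give way: C9-C1 drops to a single bond, C2-C5 drops to a single bond, and C4-C8 drops to a single bond. Between the inner carbons of the chain, C5-C9 rises to a double bond.

The diene `[CH2:2]=[CH:5][C:9](=[CH2:1])Cl` is an open chain of four carbons, C1, C9, C5 and C2, with a chlorine on C9, a hydrogen on C5, and methylene ends at C1 and C2. The other molecule, `[CH2:4]=[CH:8][N+](=O)[O-]`, has two carbons: C8 carries the nitro group and one hydrogen, and C4 is a methylene end. The product `O=[N+]([O-])[C@@H:8]1[CH2:4][CH2:2][CH:5]=[C:9](Cl)[CH2:1]1` is a six-membered ring of carbon atoms, running C8, C1, C9, C5, C2, C4 and back to C8. In that ring, C8 is drawn with a defined configuration, and C1, C2 and C4 are methylene groups.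

Reaction energies are differences between the separate, relaxed molecules of the two sides; all energies are electronic energies in the gas phase; the geometries come from B3LYP-D3(BJ)/def2-SVP and stay the same at both levels. From B3LYP-D3(BJ)/def2-SVP to B3LYP-D3(BJ)/def2-TZVP this step's reaction energy goes from -51.6 kcal/mol to -43.2 kcal/mol: a shift of +8.4 kcal/mol. For this class (4,069 counted steps), shifts run from +5.0 kcal/mol to +8.9 kcal/mol in eight cases of ten, with a median of +7.6 kcal/mol; among those counted, this step lies inside that span. With a further step of this class in hand, the class's rule gives that step's reaction energy at B3LYP-D3(BJ)/def2-TZVP as the one at B3LYP-D3(BJ)/def2-SVP plus 7.6 kcal/mol, allowing 2.6 kcal/mol, as far as that span reaches from the median; it is the shift's spread that the margin measures: how near either level comes to the true value is another matter. This step by the rule: -51.6 kcal/mol plus 7.6 kcal/mol comes to -44.0 kcal/mol; at B3LYP-D3(BJ)/def2-TZVP the calculation gives -43.2 kcal/mol; the two values lie 0.8 kcal/mol apart, inside the margin.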